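`O=C(c1cc(C(F)(F)F)c(Cl)cc1)[N:3]1[CH2:4][CH2:2][CH:5]([CH2:6][CH2:1]1)[n:7]1ccc2cc(OS(=O)(c3cccc4cnccc43)=O)ccc12`

The molecule is built around a piperidine ring. Its nitrogen N3 carries a carbonyl group, which joins it to a benzene ring bearing a chlorine and a trifluoromethyl group. Across the ring, C5 is bonded to N7 of an indole, and the benzene part of that indole carries an oxygen leading to a sulfonyl group, which in turn is joined to an isoquinoline.

`O=C(c1cc(C(F)(F)F)c(Cl)cc1)[N:3]1[CH2:4][CH2:2][CH:5]([CH2:6][CH2:1]1)[n:7]1ccc2cc(OS(=O)(c3cccc4cnccc43)=O)ccc12`

The atoms that move are those of the piperidine ring, C1-C6-C5-C2-C4-N3, while the aromatic rings are carried along. The step is a piperidine ring moving out of its chair. N7 on C5 is equatorial in the starting chair. From the chair the ring passes to a twist-boat. The neural network potential OrbMol v2 gave energies and structures.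

The forecaster started from a chair with the indole nitrogen comfortably equatorial and took an unsubstituted all-carbon ring as the yardstick for both the barrier and the twist-boat. It then reasoned that N3, as an amide nitrogen, was almost planar and carried no hydrogen, which removed eclipsing partners and ought to soften the ring, trimming both energies a little. It weighed against this that the amide had to stay planar while the carbonyl and the aryl group pressed on the hydrogens at C1 and C4, which held the softening to a modest amount. It judged that the indole could ride pseudo-equatorially in the twist-boat and add little strain, although its rotation might be slightly hindered by the hydrogens on C6 and C2 during the eclipsed passage. It allowed that the sulfonate arm and the aroyl group might gain a little dispersion contact in a folded shape in the gas phase, yet it treated the distant aromatic groups as spectators. It therefore settled on a barrier just under the carbocyclic value and a twist-boat somewhat nearer the chair than in the carbon ring.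

The potential stands in for ωB97M-V in def2-TZVPD. The geometry can be followed point by point, first at the nitrogen and then across the whole ring. At the transition state the angle sum at N3 comes to 356°; it is about 355° in the chair and about 360° in the twist-boat. The ring's puckering amplitude goes from 0.56 Å in the chair to 0.54 Å at the transition state and to 0.74 Å in the twist-boat. How much energy does the passage take? Counting starts at the starting minimum, in gas-phase electronic energy, unless noted. Passage over the top takes a climb of 9.5 kcal/mol in electronic energy to the saddle point. The barrier rests on a single starting conformer. For the barrier in electronic energy the guess, 9.5 kcal/mol, equals what was computed. The calculation gives 9.7 kcal/mol as the free energy of activation at 298 K (Grimme's treatment of low modes). The end lies 3.6 kcal/mol above the start in electronic energy. For end minus start in electronic energy the guess came to 4.6 kcal/mol, 1.0 kcal/mol too high. The twist-boat then needs 5.9 kcal/mol in electronic energy for the reverse step. The free energy of the step at 298 K comes to 4.1 kcal/mol. Other ways out of this chair, and the other chair, were not computed.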